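The ethyl member: `CC/[CH:6]=[N+:7](/C)[O-:4].C[C:9](C=O)=[CH2:1]>>CC[C@@H:6]1[N:7](C)[O:4][C@@:9](C)(C=O)[CH2:1]1`. The vinyl member: `C=C/[CH:6]=[N+:7](/C)[O-:4].C[C:9](C=O)=[CH2:1]>>C=C[C@@H:6]1[N:7](C)[O:4][C@@:9](C)(C=O)[CH2:1]1`. Each of the two reactions drawn here, read from left to right, is a 1,3-dipolar cycloaddition of a nitrone to an alkene.

One thing changes between the two drawings: the ethyl member has an ethyl group on C6 of the nitrone, and the vinyl member has a vinyl group there. C6 gains a bond in the reaction, so the varied group sits directly on a reacting atom. Apart from that group, the two drawings are identical.

Each nitrone has the chain C6, N7, O4. C6 is double-bonded to N7, N7 carries a methyl group and a formal positive charge, and O4 carries the formal negative charge. The alkene partner is the same molecule in both members: a methylene end, C1, double-bonded to C9, with C9 bearing a methyl group and a formyl group.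

Two bonds form in each reaction, C6-C1 and O4-C9. C6-N7 drops to a single bond, and so does C1-C9. Each product is a saturated five-membered ring, running O4, N7, C6, C1, C9, with no formal charges left. N7 keeps its methyl group. C9 holds the methyl and the intact formyl group. C6 holds the varied group, and in the vinyl member's product that group still has its own carbon-carbon double bond.

No lower barrier is named where the two lie within 1.0 kcal/mol; the energies in both media rest on the geometries optimised in the gas phase; a barrier means, for both members, the height above the separated molecules; all barriers here are electronic energies from one level, B3LYP-D3(BJ)/def2-SVP. The barriers in the gas phase are 3.4 kcal/mol for the ethyl member and 6.5 kcal/mol for the vinyl member, a gap of 3.1 kcal/mol with the ethyl member as the lower. In a conductor-like polarizable continuum model of acetonitrile one finds a barrier of 6.6 kcal/mol for the ethyl member and of 10.3 kcal/mol for the vinyl member; the ethyl member's is the lower by 3.7 kcal/mol. From the gas phase to the conductor-like model of acetonitrile the ethyl member's barrier moves by +3.2 kcal/mol and the vinyl member's by +3.8 kcal/mol; the gap between the two, counted as the vinyl member's barrier less the ethyl member's, changes from +3.1 kcal/mol to +3.7 kcal/mol, by 0.6 kcal/mol. Over 348 counted pairs, made of 443 reactions of this class, a gap moves by 0.5 kcal/mol in the median where a barrier moves by 3.1 kcal/mol (sizes alone), and by 1.0 kcal/mol or less in eight pairs of ten; of the 252 pairs whose gap is called in the gas phase, the order in the conductor-like model of acetonitrile is the same in 222, the reverse in 2 and too close to call in 28; this pair is one of those counted. Should a further pair of this class come up, the gap in the conductor-like model of acetonitrile is estimated as the gap in the gas phase, plus or minus 1.0 kcal/mol in eight cases of ten; a barrier by itself moves by 3.1 kcal/mol in the median, at least twice as far as a gap (0.5 kcal/mol); how true the continuum model is lies outside these numbers. With 0.6 kcal/mol, the move of this pair's gap lies within the allowance of 1.0 kcal/mol; the ethyl member has the lower barrier in the gas phase and in the conductor-like model of acetonitrile alike: the order holds.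

How often such an estimate holds was counted on some computed cases of the class; for further cases it may hold less often.

On the same geometries the more reliable ωB97M-V/def2-TZVP gives gas-phase barriers of 10.8 kcal/mol for the ethyl member and 12.1 kcal/mol for the vinyl member.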